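`C[S:1]Cc1c(F)c(F)c(F)c(F)c1F.C[CH:7](C)[Br:2]`

S1 carries a methyl group and a methylene group, and that methylene is attached to a benzene ring with fluorine on all five of the remaining ring positions. C7 carries two methyl groups, one hydrogen and Br2. The whole step as drawn: `C[S:1]Cc1c(F)c(F)c(F)c(F)c1F.C[CH:7](C)[Br:2]>>C[S@+:1](Cc1c(F)c(F)c(F)c(F)c1F)[CH:7](C)C.[Br-:2]`. Reading left to right, S1-C7 forms and C7-Br2 breaks in the same step. Two neutral molecules go in. S1 comes out with three carbon groups on it, the methyl, the methylene and C7, and with a formal positive charge, while Br2 leaves as bromide with a formal negative charge. As drawn, from left to right, this step is a bimolecular alkylation of a sulfide by an alkyl halide to a sulfonium salt.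

What is open here? How high does the saddle point of this step stand over the two separated molecules? Does that height stay one number when I change the kind of energy I quote? And where does the path end, relative to where it starts?

Convention first, for my own later reading: unless something else is named, an energy here is an electronic energy at ωB97M-V/def2-TZVP on geometries from B3LYP-D3(BJ)/ma-def2-SVP (with p functions on hydrogen) in a conductor-like polarizable continuum model of acetonitrile, and a barrier is counted from the separated molecules; the geometries were optimised in that medium too. On that footing, the calculation gives a barrier of 19.4 kcal/mol in electronic energy above the separated molecules at ωB97M-V/def2-TZVP//B3LYP-D3(BJ)/ma-def2-SVP (with p functions on hydrogen) in a conductor-like polarizable continuum model of acetonitrile.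

Now I walk through the kinds of energy one at a time, with the same saddle point and the same two molecules throughout. Zero-point energy is the vibrational energy a molecule keeps even in its lowest vibrational state. Including it gives a barrier of 19.3 kcal/mol in electronic energy with zero-point energy above the separated molecules at ωB97M-V/def2-TZVP//B3LYP-D3(BJ)/ma-def2-SVP (with p functions on hydrogen) in a conductor-like polarizable continuum model of acetonitrile. Going from electronic energy to electronic energy with zero-point energy at B3LYP-D3(BJ)/ma-def2-SVP (with p functions on hydrogen) in a conductor-like polarizable continuum model of acetonitrile moves the barrier, counted from the separated molecules, by 0.1 kcal/mol, which counts as about the same.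

Enthalpy is the next stop, with a barrier of 19.7 kcal/mol in enthalpy above the separated molecules at ωB97M-V/def2-TZVP//B3LYP-D3(BJ)/ma-def2-SVP (with p functions on hydrogen) in a conductor-like polarizable continuum model of acetonitrile. Going from electronic energy to enthalpy at B3LYP-D3(BJ)/ma-def2-SVP (with p functions on hydrogen) in a conductor-like polarizable continuum model of acetonitrile moves the barrier, counted from the separated molecules, by 0.3 kcal/mol, which counts as about the same.

Free energy comes next, and here the computed value is a barrier of 31.0 kcal/mol in free energy (harmonic, 1 atm) above the separated molecules at ωB97M-V/def2-TZVP//B3LYP-D3(BJ)/ma-def2-SVP (with p functions on hydrogen) in a conductor-like polarizable continuum model of acetonitrile. Going from electronic energy to free energy (harmonic, 1 atm) at B3LYP-D3(BJ)/ma-def2-SVP (with p functions on hydrogen) in a conductor-like polarizable continuum model of acetonitrile raises the barrier, counted from the separated molecules, by 11.6 kcal/mol.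

Now I keep the standard state and swap the treatment of low modes, which brings a barrier of 32.5 kcal/mol in free energy (low modes after Grimme, 1 atm) above the separated molecules at ωB97M-V/def2-TZVP//B3LYP-D3(BJ)/ma-def2-SVP (with p functions on hydrogen) in a conductor-like polarizable continuum model of acetonitrile. Going from electronic energy to free energy (low modes after Grimme, 1 atm) at B3LYP-D3(BJ)/ma-def2-SVP (with p functions on hydrogen) in a conductor-like polarizable continuum model of acetonitrile raises the barrier, counted from the separated molecules, by 13.1 kcal/mol.

The last switch is the standard state. With harmonic modes, the entry is a barrier of 29.1 kcal/mol in free energy (harmonic, 1 M) above the separated molecules at ωB97M-V/def2-TZVP//B3LYP-D3(BJ)/ma-def2-SVP (with p functions on hydrogen) in a conductor-like polarizable continuum model of acetonitrile. Going from electronic energy to free energy (harmonic, 1 M) at B3LYP-D3(BJ)/ma-def2-SVP (with p functions on hydrogen) in a conductor-like polarizable continuum model of acetonitrile raises the barrier, counted from the separated molecules, by 9.7 kcal/mol. With the low modes after Grimme, the entry is a barrier of 30.6 kcal/mol in free energy (low modes after Grimme, 1 M) above the separated molecules at ωB97M-V/def2-TZVP//B3LYP-D3(BJ)/ma-def2-SVP (with p functions on hydrogen) in a conductor-like polarizable continuum model of acetonitrile. Going from electronic energy to free energy (low modes after Grimme, 1 M) at B3LYP-D3(BJ)/ma-def2-SVP (with p functions on hydrogen) in a conductor-like polarizable continuum model of acetonitrile raises the barrier, counted from the separated molecules, by 11.2 kcal/mol.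

That leaves the other end of the path, where the sulfonium ion and bromide stand. The step shows a reaction energy in electronic energy between the minima at the two ends of the path at ωB97M-V/def2-TZVP//B3LYP-D3(BJ)/ma-def2-SVP (with p functions on hydrogen) in a conductor-like polarizable continuum model of acetonitrile that comes to -3.7 kcal/mol. The path has a reaction energy in electronic energy between the minima at the two ends of the path at B3LYP-D3(BJ)/ma-def2-SVP (with p functions on hydrogen) in a conductor-like polarizable continuum model of acetonitrile that comes to -3.0 kcal/mol.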